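In `COc1cccc([C:9]#[N+:2][N-:5]/[C:1](OC)=[N:4]/C)c1>>COc1cccc(-[c:9]2[n:4](C)[c:1](OC)[n:5][n:2]2)c1`, C9-N4 is the bond that has to be made, and no pair of bonded atoms has to be parted. As drawn, from left to right, this step is a ring closure of an N-imidoyl nitrile imine to a 4H-1,2,4-triazole. The reactant is an open chain with two formal charges. A meta-methoxyphenyl group is attached to C9, and C9 is triply bonded to N2, which carries the formal positive charge. N2 is singly bonded to N5, which carries the formal negative charge. N5 is singly bonded to C1, and C1 carries a methoxy group and is doubly bonded to N4. N4 carries a methyl group. C9 and N4 are the two reacting ends of this chain, with N2, N5 and C1 between them. The product has no formal charges and holds a five-membered ring of three nitrogens and two carbons. Written with alternating bonds, this ring has a double bond at C9-N2, where the reactant has a triple bond. N5-C1 rises to a double bond, and C1-N4 drops to a single bond. In the product, N4 is bonded to three carbons: C1, C9 and the carbon of its methyl group. C9 has three neighbours there: N2, N4 and the carbon of the aryl ring. By reaction energy is meant the difference between the reactant and the product, each at its lowest located minimum; the geometries come from B3LYP-D3(BJ)/def2-SVP and stay the same at both levels; all energies are electronic energies in the gas phase. The reaction energy of this step is -48.1 kcal/mol at B3LYP/def2-SVP, -50.6 kcal/mol at B3LYP-D3(BJ)/def2-SVP: a shift of -2.5 kcal/mol. For this class (65 counted steps), the median shift is -2.8 kcal/mol, with eight of ten between -3.2 kcal/mol and -1.8 kcal/mol; this step, one of those counted, lies inside that span. For a further step of this class, the class's rule gives that step's reaction energy at B3LYP-D3(BJ)/def2-SVP as the one at B3LYP/def2-SVP less 2.8 kcal/mol; 1.0 kcal/mol is the margin, that span's farthest reach from its median; what the margin covers is the shift's spread among the counted steps, not the error of either level. For this step the rule yields -48.1 kcal/mol less 2.8 kcal/mol, that is -50.9 kcal/mol; the value computed at B3LYP-D3(BJ)/def2-SVP is -50.6 kcal/mol; the two values lie 0.3 kcal/mol apart, inside the margin; if the 2.8 kcal/mol is left out, the gap comes to 2.5 kcal/mol. B3LYP-D3(BJ)/def2-SVP puts this step's reaction energy too high: on the same geometries ωB97M-V/def2-TZVP gives -58.2 kcal/mol.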